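What happens to the ester group on this methylated ring, and how high is the barrier for it?

Start with what sits around the reacting atoms in the reaction as drawn: `CO[C:5](=O)[C@:7]1(C)[CH:3]=[CH:4][CH:8]=[C:9]1C>>CO[C:5](=O)[C@H:3]1[C:7](C)=[C:9](C)[CH:8]=[CH:4]1`. The reactant is a methyl ester on a ring of five carbon atoms. C7 is the one saturated carbon of the ring, and it bears two groups: a methyl group and the ester group, attached through its carbonyl carbon C5. C5 also carries the doubly bonded oxygen and the methoxy oxygen. On one side of C7 stands C9, which bears another methyl group; on the other side stands C3, which bears a hydrogen. The remaining ring atoms, C4 and C8, bear one hydrogen each. The double bonds of the reactant lie between C3 and C4 and between C8 and C9.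

The step drawn here, read from left to right, is a [1,5]-sigmatropic shift of an acyl group around a cyclopentadiene ring.

Now take the labelled atoms through the step. C5 is the atom that changes partners: the C5-C7 bond breaks and the C5-C3 bond forms, so the ester group ends up on the neighbouring ring carbon. In the same step, C7-C9 rises to a double bond, C4-C8 rises to a double bond, C3-C4 drops to a single bond and C8-C9 drops to a single bond. The methyl groups stay on C7 and C9. The product is again a cyclopentadiene, now with C3 as its saturated ring carbon, bearing the hydrogen and the ester group, and with a methyl group on each end of the new double bond between C7 and C9. C7 is drawn as a stereocentre in the reactant, and C3 is drawn as one in the product.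

Electronic energies in the gas phase, barriers from the reactant at its lowest located minimum; both levels on geometries from B3LYP-D3(BJ)/def2-SVP. At B3LYP/def2-SVP this step's barrier is 28.7 kcal/mol, at B3LYP-D3(BJ)/def2-SVP 29.7 kcal/mol: a move by +1.0 kcal/mol. That move has a median of +0.4 kcal/mol in its class (136 steps computed alike) and runs from -0.3 kcal/mol to +1.2 kcal/mol in eight of ten: this step lies inside that span. A small median move, +0.4 kcal/mol: what counts on a next step of this class computed alike is the allowance, 0.8 kcal/mol around the barrier at B3LYP/def2-SVP with the median added: it held in eight of ten or more of these steps. For this step too the sum came within the allowance: 29.1 kcal/mol, 0.6 kcal/mol from its barrier at B3LYP-D3(BJ)/def2-SVP; without the median added the miss is 1.0 kcal/mol; this step is one of the 136 steps counted.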